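For the step `C=[C:7]1[C:2](=O)[O:5][CH2:1]1>>C=[C:7]=[CH2:1].O=[C:2]=[O:5]`, which bonds change, how far and which way is the barrier corrected, and what margin belongs on a further step of its class?

The bonds change in a ring of four atoms: at the saddle point the reacting atoms C1, O5, C2 and C7 form that ring. The class of this step gathers steps that start from one molecule, drawn from two public data sets and recomputed at one level, in each of which, as here, a carbon-carbon bond breaks, a carbon-oxygen bond breaks, a carbon-carbon single bond becomes a double bond and a carbon-oxygen single bond becomes a double bond. The sorting looks at the changing bonds and at which of them share an atom, at nothing beyond in the molecule; the members hold up to 9 non-hydrogen atoms.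

The reactant is a four-membered ring ester. C2 is its carbonyl carbon, with a double bond to an oxygen outside the ring and single bonds to the ring oxygen O5 and to C7. O5 has its second single bond to C1, a methylene carbon of the ring. C7 is bonded to C2 and C1 within the ring, and it carries a methylene group outside the ring through a carbon-carbon double bond.

C2-C7 breaks and C1-O5 breaks, and these two bonds share no atom. The reactant parts into two molecules. C1-C7 rises to a double bond, and C7 now bears two double bonds, as the central carbon of allene. C2-O5 rises to a double bond, and C2 now bears two double bonds to oxygen, as the carbon of carbon dioxide.

Measured from the minimum at the reactant end of the path, the two barriers share one level, B3LYP-D3(BJ)/def2-SVP, which also gave geometries and harmonic frequencies; the gas counts as ideal, 1 atm, 298.15 K; in this class one molecule passes through the saddle point. From electronic to Gibbs free energy a barrier adds three changes: zero-point energy, thermal enthalpy, and entropy times minus the temperature. This step's barrier: 49.1 kcal/mol in electronic energy, 45.0 kcal/mol in free energy; the correction is -4.1 kcal/mol. Taken alone the entropy term amounts to -1.0 kcal/mol; with one molecule, translation is kept and rotation nearly so, and what changes is vibration. Over 90 counted steps of the class: a median correction of -3.5 kcal/mol, -4.6 kcal/mol to -2.7 kcal/mol for four in five; this step's correction lies inside that range. To estimate a further step of this class, take 3.5 kcal/mol off its electronic barrier and expect to be within 1.1 kcal/mol, as for at least four in five counted steps. Checked on this step itself: 45.6 kcal/mol from the rule, 45.0 kcal/mol from the calculation, a distance of 0.6 kcal/mol, inside the margin.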